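In `CC[CH2:7]/[CH:11]=[CH:8]\[CH:9]=[CH:5]/[C:6](C)=[CH2:10]>>CC/[CH:7]=[CH:11]/[CH:8]=[CH:9]\[CH:5]=[C:6](\C)[CH3:10]`, which bonds change, and how far does the barrier of this step differ between two kinds of calculation?

One bond has to form, H7-C10, and one has to break, H7-C7. The step drawn here, read from left to right, is a [1,7]-sigmatropic hydrogen shift. The reactant is an open chain of ten carbons with no ring in it. Its three double bonds lie between C11 and C8, between C9 and C5, and between C6 and C10, and single bonds link them at C8-C9 and C5-C6. C7 is a saturated carbon: it carries H7, a second hydrogen and an ethyl group, and a single bond joins it to C11, where the run of double bonds begins. At the other end of that run stands C10, a methylene end with two hydrogens, double-bonded to C6. C6 also bears a methyl group, while C5, C8, C9 and C11 bear one hydrogen each. Counting from C7 through C11, C8, C9, C5 and C6 to C10 gives seven carbons, and H7 leaves one end of this run and arrives at the other. Every bond along the run changes its order as drawn. C7-C11, C8-C9 and C5-C6 each rise to a double bond. C11-C8, C9-C5 and C6-C10 each drop to a single bond. The carbon skeleton stays as it was: no bond between two carbons forms or breaks. New in the product is a methyl group at C10, holding H7, beside the methyl group already on C6; C7 now bears one hydrogen and the ethyl group, and its double bond runs to C11.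

Barriers from the reactant at its lowest located minimum, in electronic energy, in the gas phase, on geometries optimised at B3LYP-D3(BJ)/def2-SVP. This step's barrier reads 19.3 kcal/mol at B3LYP-D3(BJ)/def2-SVP and 25.4 kcal/mol at ωB97M-V/def2-TZVP, a move by +6.1 kcal/mol. Its class, 210 steps computed alike, has a median of +6.5 kcal/mol for that change, with eight of ten from +5.6 kcal/mol to +7.4 kcal/mol: this step lies inside that span. For a next step of this class computed alike: add the class's median to the barrier at B3LYP-D3(BJ)/def2-SVP and allow for 0.9 kcal/mol: in eight of ten or more of these steps the sum lay that near the barrier at ωB97M-V/def2-TZVP. For this step the sum is 25.8 kcal/mol and the barrier at ωB97M-V/def2-TZVP 25.4 kcal/mol: 0.4 kcal/mol apart, within the allowance; without the median added the miss is 6.1 kcal/mol; this step is itself among the 210 steps counted.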